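Which bonds have to be made and broken in `CS(=O)(=O)[C:2]([CH:5]=[CH2:7])=[CH2:3].CN(C)C(=O)[C:9]#[CH:6]>>CN(C)C(=O)[C:9]1=[CH:6][CH2:3][C:2](S(C)(=O)=O)=[CH:5][CH2:7]1`? C7-C9 and C3-C6 form, and no pair of atoms comes apart in the drawing. As drawn, from left to right, this step is a Diels-Alder reaction with an alkyne as the dienophile. Turning an acyl group about its bond to the alkyne carbon can give more than one saddle point, and only one of them is given here, so its barrier is not shown to be the lowest; a check of eight reactions of amide, aldehyde, trifluoromethyl ketone and diester alkynes (b3lyp-d3bj with def2-svp, up to five starts each) found two to four, the two lowest about the same in height on six, close on two.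

What are the two molecules? The diene is `[CH2:7]=[CH:5][C:2](=[CH2:3])S(C)(=O)=O`, a chain of four carbons, running C3, C2, C5, C7. Its two double bonds are C2-C3 and C7-C5, and the single bond C5-C2 links them. C3 and C7 are methylene ends, each with two hydrogens. C5 carries one hydrogen. And C2? It carries a methylsulfonyl group, joined through sulfur, and no hydrogen. The dienophile is `[CH:6]#[C:9]C(=O)N(C)C`, with the triple bond C9-C6. C6 is the terminal carbon and carries one hydrogen, while C9 carries the carbonyl carbon of the dimethylamide group.

What happens to the bonds already there? C2-C3 and C7-C5 each drop to a single bond, C5-C2 rises to a double bond, and C9-C6 goes from a triple to a double bond in the drawing.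

What is new in `CN(C)C(=O)[C:9]1=[CH:6][CH2:3][C:2](S(C)(=O)=O)=[CH:5][CH2:7]1`? A six-membered carbon ring, closed by the two new bonds. C3 and C7 are now ring methylene carbons, C3 bonded to C6 and C7 bonded to C9. C2 bears the methylsulfonyl group on one ring double bond, C9 bears the dimethylamide group on the other, and these two carbons stand three bonds apart along either side of the ring.

B3LYP-D3(BJ)/def2-SVP for energies, geometries and harmonic frequencies alike, ideal gases at 298.15 K and 1 atm each; in this class two molecules meet at the saddle point, and barriers count from the separated molecules. A free energy of activation holds more than the electronic barrier: the changes in zero-point energy and thermal enthalpy, and the entropy change times minus the temperature. The electronic barrier of this step, 8.2 kcal/mol, becomes 21.5 kcal/mol in free energy: the correction amounts to +13.3 kcal/mol. At the saddle point the two partners travel and tumble as one body; the free motion that is lost shows in the entropy term, +12.7 kcal/mol by itself. 377 steps of the class are counted: their median correction is +13.5 kcal/mol, and four of five run from +11.9 kcal/mol to +15.3 kcal/mol; this step's correction lies inside that range. An estimate for a further step of the class: its electronic barrier and 13.5 kcal/mol on top, give or take 1.8 kcal/mol; at least four counted steps in five bear that out. Here: 8.2 kcal/mol plus 13.5 kcal/mol makes 21.7 kcal/mol, against 21.5 kcal/mol computed: 0.2 kcal/mol apart, inside the margin.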